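`C/[C:4](O)=[CH:7]\[O:6][C:1](N)=O`

The bonds to be made and broken, C1-C4 and C1-O6, are read off `C/[C:4](O)=[CH:7]\[O:6][C:1](N)=O>>C[C@@:4](O)([C:1](N)=O)[CH:7]=[O:6]`. The steps classed with this one are steps that start from one molecule, taken from a public data set and computed anew; they share one pattern of bonds with it: a carbon-carbon bond forms, a carbon-oxygen bond breaks, a carbon-oxygen single bond becomes a double bond and a carbon-carbon double bond becomes a single bond. The class takes in which changing bonds share an atom and leaves out all else in a structure; in size the members go up to 10 non-hydrogen atoms.

The reactant is an open-chain enol carbamate. C4 and C7 are joined by a double bond. C4 bears a methyl group and a hydroxyl group, while C7 bears one hydrogen and O6. As drawn, the methyl group on C4 and O6 on C7 stand on the same side of that double bond. O6 links C7 to C1, the carbonyl carbon of the carbamate, which also bears a doubly bonded oxygen and an amino group. In the reactant, C4 stands two bonds from O6, through C7, and has no bond to C1. C1 changes its partner from O6 to C4: C1-C4 forms and C1-O6 breaks in the same step. C7-O6 rises to a double bond, and C4-C7 drops to a single bond. At the saddle point the reacting atoms C1, C4, C7 and O6 form a ring of four atoms. New in the product are an aldehyde group, made up of C7 with its hydrogen and O6, and a primary amide group on C4, whose carbonyl carbon is C1. C4 now bears four different groups and is a stereocentre.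

Both barriers count from the minimum at the reactant end of the path, at B3LYP-D3(BJ)/def2-SVP, with geometries and harmonic frequencies of that level, as an ideal gas at 298.15 K and 1 atm; in this class one molecule passes through the saddle point. To the electronic barrier are added the changes in zero-point energy and thermal enthalpy and the entropy term, which is minus the temperature times the change in entropy. This step's barrier: 62.0 kcal/mol in electronic energy, 61.9 kcal/mol in free energy; the correction is -0.1 kcal/mol. Counted over 79 of the class's steps, the correction has a median of -1.8 kcal/mol; the middle four fifths reach from -3.5 kcal/mol to -0.3 kcal/mol; the step told here lies over that range. On a further step of the class take 1.8 kcal/mol off the electronic barrier and keep a margin of 1.7 kcal/mol: that held in at least four of five counted steps. The rule's answer for this step is 60.2 kcal/mol, the calculated barrier 61.9 kcal/mol; they part by 1.7 kcal/mol: inside the margin; the margin is the greater distance from the median to an end of the range, so a step past the end nearer the median may still fall inside it.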